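As drawn in `Cl/[CH:4]=[CH:8]/[CH:3]=[CH2:2].C/[CH:7]=[CH:1]/C#N>>C[C@@H:7]1[CH2:2][CH:3]=[CH:8][C@H:4](Cl)[C@H:1]1C#N`, a chlorine atom sits on C4, one end of the diene `[CH2:2]=[CH:3]/[CH:8]=[CH:4]/Cl`, and the other end of that diene, C2, is a methylene end; in the alkene `C/[CH:7]=[CH:1]/C#N`, a methyl group sits on C7 and a cyano group on C1. The step drawn here, read from left to right, is a Diels-Alder reaction. The diene is a chain of four carbons, C4, C8, C3 and C2, with the double bonds C4-C8 and C2-C3 joined through the single bond C3-C8. The alkene has one carbon-carbon double bond, C7-C1, and its cyano group is attached at C1. The product side holds one molecule, `C[C@@H:7]1[CH2:2][CH:3]=[CH:8][C@H:4](Cl)[C@H:1]1C#N`, a substituted cyclohexene. Two bonds form. The new bond C2-C7 joins the methylene end to the methyl-bearing carbon, and the new bond C4-C1 joins the chlorine-bearing carbon to the cyano-bearing carbon. A six-membered ring of C7, C2, C3, C8, C4 and C1 closes. C4-C8 drops to a single bond, C2-C3 drops to a single bond, and C7-C1 drops to a single bond, while C3-C8 rises to a double bond. C4, C1 and C7 are drawn as stereocentres of the ring. A reaction energy is the difference between the separate, relaxed molecules of the two sides; the geometries come from B3LYP-D3(BJ)/def2-SVP and stay the same at both levels; electronic energies in the gas phase are used throughout. At B3LYP-D3(BJ)/def2-SVP this step's reaction energy is -42.3 kcal/mol; at B3LYP-D3(BJ)/def2-TZVP it is -35.2 kcal/mol, a shift of +7.1 kcal/mol. Among the 4,069 steps counted for this class, the median shift is +7.6 kcal/mol and eight of ten fall between +5.0 kcal/mol and +8.9 kcal/mol; this step, one of those counted, lies inside that span. With a further step of this class in hand, its reaction energy at B3LYP-D3(BJ)/def2-SVP plus 7.6 kcal/mol stands for the one at B3LYP-D3(BJ)/def2-TZVP, allowing 2.6 kcal/mol, that span's farthest reach from its median; the margin is on the shift between the two levels alone, not on how accurate either level is. This step by the rule: -42.3 kcal/mol plus 7.6 kcal/mol comes to -34.7 kcal/mol, where B3LYP-D3(BJ)/def2-TZVP gives -35.2 kcal/mol; the two values lie 0.5 kcal/mol apart, inside the margin. This step's reaction energy is better taken from ωB97M-V/def2-TZVP, which on the same geometries gives -44.8 kcal/mol.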